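Student: In this rearrangement of a hydroxy diene, what do I look at to see how the bonds trade places along the way?

Start with the ring of six atoms in which everything happens. Read it off the labelled reactant `O[C@@H:5]([CH2:6][CH:1]=[CH2:9])[CH:3]=[CH2:7]`: C5 is joined to C6, C6 to C1, C1 to C9, and on the other side C5 is joined to C3 and C3 to C7. The two ends of that chain, C9 and C7, are both terminal methylene carbons of vinyl groups, and they carry no bond to each other in the reactant. C5 is the carbon that bears the hydroxyl group. The transition state closes these six atoms to a ring, and the calculation finds it in the boat shape.

Now compare with the product `O/[CH:5]=[CH:3]\[CH2:7][CH2:9][CH:1]=[CH2:6]`. The bond C9-C7 forms. The bond C6-C5 breaks. C1-C6 rises to a double bond, and C5-C3 rises to a double bond, which places the hydroxyl group on an alkene carbon. C9-C1 drops to a single bond, and C3-C7 drops to a single bond. So six bonds change, one for each edge of the ring.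

That leaves questions which the drawings alone cannot settle. Where do the atoms stand at the start of the stretch in which the bonds change, and what is the energy there? How long are the two sigma bonds near the top? Do they change at once or one after the other? How high is the barrier?

Two conventions are needed for the walk along the path. On the bonds, by bond order is meant the Wiberg bond order in the IAO basis, by charge the IAO charge. On the energies, unless something else is named, an energy here is an electronic energy at B3LYP-D3(BJ)/def2-SVP in the gas phase, and a barrier is counted from the minimum at the reactant end of the path.

Look at the pair C9-C7 and C6-C5 near the reactant end. The calculation gives that at 4% of the stretch of the path in which the bonds change the electronic energy at B3LYP-D3(BJ)/def2-SVP in the gas phase is 21.6 kcal/mol above the minimum at the reactant end of the path, with C9-C7 at 2.73 Å (bond order 0.03), C6-C5 at 1.72 Å (0.85).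

Next, keep your eye on the same two distances and go to the neighbourhood of the top of the profile. There the calculation gives that at 49% of that stretch the energy is 39.3 kcal/mol, with C9-C7 at 2.35 Å (bond order 0.34), C6-C5 at 2.28 Å (0.34). As for the position of the saddle point itself, the transition state comes at 47% of the stretch of the path in which the bonds change.

Set the lengths and bond orders of these two points side by side for yourself; they tell you what each sigma bond has done in between.

Then the height. For the path itself the calculation gives a barrier of 39.2 kcal/mol in electronic energy above the minimum at the reactant end of the path at B3LYP-D3(BJ)/def2-SVP in the gas phase. A second treatment of the same geometries gives a barrier of 47.6 kcal/mol in electronic energy above the minimum at the reactant end of the path at ωB97M-V/def2-TZVP//B3LYP-D3(BJ)/def2-SVP in the gas phase.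

The question of sequence remains, and the calculation finds that along the path C6-C5 changes before C9-C7.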